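The reactant `[C-]#[N+]c1ccccc1C(C)=O` carries two groups on neighbouring carbons of a benzene ring: an isocyano group and an acetyl group. The ring counts six carbons, and the remaining four of them bear hydrogen. In the labelled form, `CC(=O)c1cccc[c:4]1[N+:2]#[C-:9]`, C4 is the ring carbon that bears the isocyano group, and the acetyl group stands on the ring carbon next to it. N2 is bonded to C4 and carries the formal positive charge. C9 is the terminal carbon, bonded to N2 alone, and it carries the formal negative charge. The product, `CC(=O)c1cccc[c:4]1[C:9]#[N:2]`, holds the same atoms in a different connection: C4 is bonded to C9, and N2 is now the terminal atom, with neither atom drawn with a formal charge. The group on the ring is thus attached through nitrogen in the reactant and through carbon in the product. Atoms are neither gained nor lost between the two structures, and the acetyl group is drawn identically in both.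

As drawn, from left to right, this step is a rearrangement of an isocyanide to a nitrile.

Two bonds change: C4-C9 forms and C4-N2 breaks. C4 is therefore the atom at which the exchange takes place, holding N2 in the reactant and C9 in the product. The drawings leave the course of this exchange open. Does the path pass through one stage or several? How high is the barrier? Where does the transition state lie? And do the two bonds change together or one after the other?

Unless something else is named, an energy here is an electronic energy at B3LYP-D3(BJ)/def2-SVP in the gas phase, and a barrier is counted from the minimum at the reactant end of the path. In addition, by bond order is meant the Wiberg bond order in the IAO basis.

The overall form of the path comes first: the path has a single stage. The place of the saddle point along that path is the next matter, and the transition state lies at 62% of the stretch of the path in which the bonds change. What there is to examine at this saddle point is C4 with its two partners: at 62% of the stretch of the path in which the bonds change the electronic energy at B3LYP-D3(BJ)/def2-SVP in the gas phase is 42.0 kcal/mol above the minimum at the reactant end of the path, with C4-C9 at 1.64 Å (bond order 0.68), C4-N2 at 1.78 Å (0.46). For the height of the climb, the calculation gives a barrier of 42.0 kcal/mol in electronic energy above the minimum at the reactant end of the path at B3LYP-D3(BJ)/def2-SVP in the gas phase. Beside it stands a barrier of 37.0 kcal/mol in electronic energy above the minimum at the reactant end of the path at ωB97M-V/def2-TZVP//B3LYP-D3(BJ)/def2-SVP in the gas phase.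

The character of this transition state can now be stated in terms of the bonds themselves. Judged by how far the bond changes have come, the transition state is central.

The question of order calls for a look at each bond on its own, beginning with the one that forms. C4-C9 is half changed at 54% of the stretch of the path in which the bonds change. The bond that breaks comes next. C4-N2 is half changed at 57% of that stretch.

The same two bonds at C4 remain the thing to examine toward the close of the stretch: at 97% of the stretch of the path in which the bonds change the electronic energy at B3LYP-D3(BJ)/def2-SVP in the gas phase is 22.1 kcal/mol above the minimum at the reactant end of the path, with C4-C9 at 1.49 Å (bond order 0.99), C4-N2 at 2.20 Å (0.06). At 97% of that stretch the path is not yet at its end: the energy there lies 41.4 kcal/mol above the minimum at the product end of the path. The calculation gives a reaction energy of -19.3 kcal/mol in electronic energy between the minima at the two ends of the path at B3LYP-D3(BJ)/def2-SVP in the gas phase.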